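`O=[N+]([O-])c1ccccc1-c1sc2ccccc2c1[CH:1]=[O:3].[IrH+:4]<-1<-2<-3<-4<-5(<-[c-]6([c]4(C)[c]3([c]2([c]16C)C)C)C)[O:7]CC[NH:6]5C`

A: The organic partner is a benzothiophene aldehyde: C1, the aldehyde carbon, is bound to the five-membered ring that holds the sulfur, on the carbon beside the one carrying a nitrophenyl group. A benzene ring is fused to that five-membered ring. Here it is with its partner, an iridium complex: `O=[N+]([O-])c1ccccc1-c1sc2ccccc2c1[CH:1]=[O:3].[IrH+:4]<-1<-2<-3<-4<-5(<-[c-]6([c]4(C)[c]3([c]2([c]16C)C)C)C)[O:7]CC[NH:6]5C>>O=[N+]([O-])c1ccccc1-c1sc2ccccc2c1[CH2:1][OH:3].[Ir+:4]<-1<-2<-3<-45([N:6](CC[O:7]5)C)<-[c]5(C)[c]4([c-]3(C)[c]2(C)[c]15C)C`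

B: The source of both geometries and energies is a neural network potential named OrbMol v2.

A: What sits on the metal?

B: In the starting complex Ir4 holds pentamethylcyclopentadienyl and an amino alkoxide. The carbocycle has five members, each with a methyl group. An ethylene chain joins N6 to O7, N6 carries a methyl group, and together with Ir4 these atoms close a five-membered ring. The charges drawn on the metal and on its ring cancel, and the complex is neutral.

A: How do I read the marks around Ir4?

B: An arrow in the drawing shows a ligand atom that lends electrons to the metal, and neighbouring carbons with arrows are held side-on as one unit.

A: What kind of step is this?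

B: The step is the reduction of a carbonyl group by an iridium hydride and the amine bound beside it.

A: Which atoms move?

B: As the drawing has it, C1-H4 and O3-H6 form, and Ir4-H4 and N6-H6 break. The aldehyde ends as a primary alcohol, and the nitro group stays as drawn. At the start and at the end the two drawn molecules lie together as a single complex.

A: How does the hydride travel?

B: In the reactant form Ir4-H4 is 1.59 Å, at the saddle point 1.95 Å. C1-H4 is 1.21 Å at the transition state and 1.10 Å in the product form.

A: And the proton?

B: N6-H6 is 1.02 Å in the reactant form and 1.14 Å in the transition state. O3-H6 is 0.98 Å in the product form.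

A: What does the top of the climb look like?

B: The hydride still bridges metal and carbon at the transition state, nearer to carbon, while the proton is on the move. The angle Ir4-H4-C1 measures 153° at the saddle point. At the saddle point the angle N6-H6-O3 comes to 170°.

A: How far is H6 from O3 at that point?

B: No length is given for O3-H6 at the saddle, where the method is less certain.

A: What do the heavy atoms do meanwhile?

B: O3-C1 goes from 1.22 Å in the reactant form to 1.32 Å at the saddle and to 1.41 Å in the product form. Ir4-N6 goes from 2.16 Å in the reactant form to 2.11 Å at the transition state and to 1.97 Å in the product form. Ir4-O7 measures 2.00 Å at the saddle, against 2.06 Å in the reactant form and 1.97 Å in the product form.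

A: How high is the climb?

B: OrbMol v2 was fitted to ωB97M-V/def2-TZVPD; a small network trained at this level on like steps corrected its electronic energies. The electronic energies include no zero-point energy, while a hydrogen moves in this step. The scale is gas-phase electronic energy, from the starting minimum. The step faces a 15.2 kcal/mol barrier. Only one starting arrangement and conformer of the partners was followed.

A: Where does it end?

B: The step ends 1.2 kcal/mol below its start.

A: What stands before the product complex if it turns around?

B: It faces a return barrier of 16.4 kcal/mol. This is a single step of the cycle, from a complex treated as already formed.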